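Let us put on the board what the forecaster could see, and what not. It could see the two drawn structures, the list of bonds that change, and the method that was going to be used. It could see no energy, no length and no bond order.

The reactant is `C[C:3]1([N:7]2N[C:1]2=O)C[C:8]1(C)C`. It has two three-membered rings. One is all carbon and holds C3 and C8; C8 bears two methyl groups, and C3 bears one methyl group and N7. The other ring holds N7, a second nitrogen and the carbonyl carbon C1. The product is `C[C:3]1=[N:7]N[C:1](=O)[C:8](C)(C)C1`, a single six-membered ring. Setting the two drawings side by side, C8-C3 breaks, C1-N7 breaks, C8-C1 forms, and C3-N7 rises to a double bond. The four reacting atoms make a ring of four at the saddle point.

Now the forecast. The forecaster reasoned that C8-C3 joins two fully substituted carbons and should therefore be weak. It thought that the substituents could support whatever radical or cationic character develops as that bond opens. The forecaster judged C1-N7 to be fragile as part of a small ring with an acyl carbon in it. It reasoned that the lone pair on N7 could feed the new double bond to C3. The forecaster expected a large release of energy, since two small rings open and an amide and an imine appear. From that it expected an early transition state, with both breaking bonds only moderately stretched. It thought that breaking two bonds while making one should cost something, but it expected nothing prohibitive.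

We turn to the calculation, geometry before energy. The saddle point shows 2.09 Å for C8-C3 and 1.48 Å for C1-N7 and 2.21 Å for C8-C1 at the transition state. For the electronic picture we need a convention: charges are IAO charges and bond orders are Wiberg bond orders in the IAO basis, at B3LYP-D3(BJ)/def2-SVP on the data set's geometries. The calculation gives a C8-C3 bond order of 0.33 at the transition state and a C8-C1 bond order of 0.33. Beside them stand a C1-N7 bond order of 0.78 and a C3-N7 bond order of 1.19. On the two breaking bonds: at the transition state, C1-N7 is less advanced than C8-C3. As shares of the change, C8-C3 has made 64% of its change in bond order at the transition state, and C1-N7 has made 28% of its change in bond order. For the new bond, C8-C1 has made 35% of its change in bond order. Over the set, on average the three forming and breaking bonds stand at 42% of their change in bond order. The charges on the four-membered ring of reacting atoms come out as -0.06 e on C8 and 0.45 e on C1. On the other two atoms we find -0.25 e on N7 and 0.28 e on C3.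

Now we need energies, and a convention for them: the level is B3LYP-D3/TZVP in the gas phase and the energies are given in electronic energy, unless something else is named; a barrier is counted from the reactant as the data set optimised it on its own. The RGD1 data set reports no path followed from this saddle point at a DFT level; it assigned the saddle point to this reaction with a trained classifier; the energies, at B3LYP-D3/TZVP, are the set's own, and the bond orders and charges are ours, at B3LYP-D3(BJ)/def2-SVP on the set's geometries. The data set lists this step in the opposite direction: the side told here as the reactant is the one that it lists as the product, and the barrier told here is counted from the data set's own energies of the saddle point and of that side.

How high is the climb? The calculation gives a 55.9 kcal/mol barrier in electronic energy at B3LYP-D3/TZVP in the gas phase (above the reactant as the data set optimised it on its own). Between the two sides it gives a -65.4 kcal/mol reaction energy in electronic energy at B3LYP-D3/TZVP in the gas phase (between the molecules of the two sides, each as the data set optimised it on its own). For the way back it gives a reverse barrier of 121.3 kcal/mol in electronic energy at B3LYP-D3/TZVP in the gas phase (above the product as the data set optimised it on its own).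

That leaves the verdicts, item by item. On the carbon-carbon bond of the small ring: the blind forecast of 2.05 Å for C8-C3 at the transition state came out 0.04 Å too short, which counts as a hit. On the bond from the carbonyl carbon to nitrogen: the forecast of 1.95 Å for C1-N7 came out 0.47 Å too long. On the look of the saddle point: the blind forecast that the transition state would be early does not hold: the saddle point is central. On the height: the blind forecast of 30.0 kcal/mol for the barrier in electronic energy at B3LYP-D3/TZVP in the gas phase (above the reactant as the data set optimised it on its own) came out 25.9 kcal/mol too low.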